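`CC[C:8]1([N+:2](=[O:7])[O-:4])CCCC[CH2:6]1`

A: C8 is a carbon of a six-membered ring. It bears an ethyl group and the nitro group, attached through N2. Its ring neighbour C6 is a methylene carbon that carries H6, and no other group stands on C6. O4 is one of the two nitro oxygens, and O7 is the other. The step as drawn is `CC[C:8]1([N+:2](=[O:7])[O-:4])CCCC[CH2:6]1>>CC[C:8]1=[CH:6]CCCC1.[N:2](=[O:7])[OH:4]`.

B: Name it, and list what has to change.

A: The step drawn here, read from left to right, is a five-centre loss of nitrous acid from a nitroalkane. H6-O4 forms, H6-C6 breaks, C8-N2 breaks, and C6-C8 rises to a double bond. The right side holds a ring alkene with the ethyl group still on C8, and the former H6 now sits on O4.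

B: H6 has to travel from C6 to O4, and N2 has to part from C8. Is there an intermediate on the way, or one saddle point?

A: The path runs in one stage. The saddle point has a single imaginary frequency of 1185i cm-1.

B: What moves in that mode?

A: H6-O4 makes up 50% of the stretching of the three forming and breaking bonds in the imaginary mode, and H6-C6 makes up 50% of the stretching of the three forming and breaking bonds in the imaginary mode. As for the nitrogen, C8-N2 makes up 0% of the stretching of the three forming and breaking bonds in the imaginary mode.

B: And the geometry at that point?

A: The optimised structure has H6-O4 at 1.31 Å and H6-C6 at 1.32 Å and C8-N2 at 2.30 Å at the transition state.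

B: What are the starting distances?

A: Those bonds start from H6-C6 at 1.10 Å at the reactant end of the path and C8-N2 at 1.55 Å. At the other end, the path finishes with H6-O4 at 0.99 Å at the product end of the path.

B: How far has each bond come, then?

A: Charges are IAO charges and bond orders are Wiberg bond orders in the IAO basis, at B3LYP-D3(BJ)/def2-SVP. H6-O4 stands at 49% of its change in bond order at the transition state, and H6-C6 stands at 55% of its change in bond order. Along the path H6-C6 and H6-O4 change together. C8-N2 stands at 77% of its change in bond order at the transition state, and at the transition state, C8-N2 is further along than H6-C6.

B: And C6-C8 and the two nitrogen-oxygen bonds?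

A: The saddle point carries C6-C8 with a bond order of 1.38 at the transition state, N2-O4 with a bond order of 1.33 and N2-O7 with a bond order of 1.68.

B: Where does that place the saddle point between reactant and product?

A: On average the three forming and breaking bonds stand at 60% of their change in bond order, and this is a late transition state. The step carries a synchronicity of 0.86 at the transition state.

B: What happens to the charge on the nitrogen and on the travelling hydrogen?

A: The nitrogen shows N2 with a charge of 0.54 e at the reactant end of the path and N2 with a charge of 0.26 e at the transition state. The hydrogen in transit shows H6 with a charge of 0.14 e at the reactant end of the path and H6 with a charge of 0.28 e at the transition state.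

B: How high is the pass?

A: What follows is electronic energy at M06-2X/def2-TZVP on geometries from B3LYP-D3(BJ)/def2-SVP in the gas phase, with each barrier counted from the minimum at the reactant end of the path, wherever nothing else is named. The climb comes out as a barrier that comes to 48.0 kcal/mol above the minimum at the reactant end of the path, in electronic energy at M06-2X/def2-TZVP//B3LYP-D3(BJ)/def2-SVP in the gas phase.

B: And with a continuum medium around the molecule?

A: The barrier, counted from the reactant at its lowest located minimum, moves by 0.7 kcal/mol on the way from the gas phase into the SMD (solvation model based on density) continuum model of acetonitrile, at B3LYP-D3(BJ)/def2-SVP, in electronic energy: the two values count as about the same.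

B: Where does the step end?

A: It closes with a reaction energy of 15.5 kcal/mol between the minima at the two ends of the path, in electronic energy at M06-2X/def2-TZVP//B3LYP-D3(BJ)/def2-SVP in the gas phase.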